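`Cc1cc(=O)[c:9]([O-:1])c(C(=O)NCc2ccc(-c3ccccc3)cc2)n1C.C=C[CH2:2][Br:3]`

The bonds to watch are O1-C2, which has to be made, and C2-Br3, which has to be broken, in this reaction: `Cc1cc(=O)[c:9]([O-:1])c(C(=O)NCc2ccc(-c3ccccc3)cc2)n1C.C=C[CH2:2][Br:3]>>C=C[CH2:2][O:1][c:9]1c(C(=O)NCc2ccc(-c3ccccc3)cc2)n(C)c(C)cc1=O.[Br-:3]`. What happens here is a displacement of halide from an alkyl halide by an aryloxide.

In the substrate, O1 carries the negative charge and is bonded to ring carbon C9 of a six-membered ring. In the allyl bromide, C2 is the methylene carbon that holds Br3, with the vinyl group on its other side. In the product, O1 is bonded to both C9 and C2, and Br3 stands alone as bromide. The formal negative charge is on O1 on the left of the drawing and on Br3 on the right.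

How high is the barrier to this step? And is there one number for it, or does the answer change with the kind of energy and with the zero of the count?

A note before any energy appears: the zero is the isolated molecules, with gas-phase electronic energy, if nothing else is said. OrbMol v2 (a neural network potential) gave both energies and geometries.

The saddle point has a 2.9 kcal/mol barrier, in electronic energy, above the separated molecules. One starting conformer lies behind the barrier.

What becomes of that number when bare electronic energy gives way to free energy? The treatment of low modes after Grimme places each vibration's entropy between that of a harmonic oscillator and that of a free rotor, closer to the rotor the softer the vibration, while zero-point energy and enthalpy stay harmonic. The barrier measured from the separated molecules climbs by 13.8 kcal/mol once free energy (low modes after Grimme, 1 atm and 298 K) replaces electronic energy. The free-energy figure comes to a 16.7 kcal/mol barrier, in free energy, above the separated molecules.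

From where is the barrier counted? Two partners offer two answers: the molecules held apart, or the pair as it lies together at the reactant side. That pair has an energy of its own. The electronic barrier is 12.5 kcal/mol higher from the two partners' complex than from the separate molecules. The saddle point then has a 15.4 kcal/mol barrier, in electronic energy, above the complex of both partners. The free-energy counterpart is a 16.4 kcal/mol barrier, in free energy, above the two partners' complex. The potential mimics ωB97M-V/def2-TZVPD.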